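`C[SiH:4](C)[CH2:2]/[CH:7]=[CH:5]/F>>C[SiH:4](C)[C@H:5](F)[CH:7]=[CH2:2]`

`CC(C)C/[CH:5]=[CH:7]/[CH2:2][SiH:4](C)C>>CC(C)C[C@H:5]([CH:7]=[CH2:2])[SiH:4](C)C`

One class holds both reactions shown: taken from left to right as drawn, either one is a 1,3-silyl shift of an allylsilane.

Both reactions are built on one frame: a dimethylsilyl group around silicon Si4, and a chain of three carbons, C2, C7 and C5. The left-hand side of each is an allylsilane, in which Si4 stands on the methylene carbon C2 and the alkene carbons are C7 and C5. The right-hand side of each is a silane in which C5 carries Si4 and a vinyl group made up of C7 and C2, with C2 as its methylene end. The Si4-C5 bond is new on the right-hand side, and the Si4-C2 bond is lost. C2-C7 rises to a double bond, and C7-C5 drops to a single bond. As drawn, C5 is a stereocentre on the right-hand side.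

The one group that is changed is the group on C5: a fluorine atom in the fluoro member and an isobutyl group in the isobutyl member. On the left-hand side of each member, this group stands directly on the alkene carbon C5, two carbons along the chain from C2. On the right-hand side, it stands on C5 beside Si4, directly on an atom whose bonds change.

Reaction energies are ranked with their signs, the more negative being the lower, and not ranked at 1.0 kcal/mol or less apart; a reaction energy is, for both members, the difference between the reactant and the product, each at its lowest located minimum, left-hand side subtracted from right-hand side; only the kind of energy changes; level and medium stay B3LYP-D3(BJ)/def2-SVP and the gas phase; the four numbers rest on the structures optimised at B3LYP-D3(BJ)/def2-SVP, on which the harmonic frequencies are computed at the same level; the conditions behind a free energy are an ideal gas at 1 atm for each molecule, and 298.15 K.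

In electronic energy the fluoro member shows a reaction energy of 5.7 kcal/mol, the isobutyl member one of 3.2 kcal/mol; the isobutyl member's reaction energy is the lower of the two, by 2.5 kcal/mol.

In free energy, 5.6 kcal/mol is computed as the reaction energy of the fluoro member, 4.1 kcal/mol as that of the isobutyl member; the isobutyl member's reaction energy is the lower of the two, by 1.5 kcal/mol.

The difference, the isobutyl member's reaction energy less the fluoro member's, is itself a reaction energy: that of a formal exchange, the isobutyl member's reaction run forwards and the fluoro member's run backwards.

The fluoro member's reaction energy shifts by -0.1 kcal/mol between electronic energy and free energy; the isobutyl member's shifts by +0.9 kcal/mol; with its sign, the difference is -2.5 kcal/mol before and -1.5 kcal/mol after the change, 1.0 kcal/mol apart.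

From 195 reactions of this class 253 pairs were formed and counted: the median shift of a reaction energy is 0.4 kcal/mol in size, the median change of a difference 0.4 kcal/mol; eight in ten differences change by 1.0 kcal/mol or less; a lower member can be named in electronic energy in 141 pairs: in free energy the same member is lower in 119, the other in none, and the call is too close in 22; this pair was itself counted for the class.

For one more pair from the class, the difference in electronic energy is kept as the estimate in free energy, with 1.0 kcal/mol either way covering eight cases out of ten; of the 141 ranked pairs the ranking survives in 119; here the difference is no steadier than a single reaction energy, whose median shift is 0.4 kcal/mol against 0.4 kcal/mol; the 1.0 kcal/mol reflects how the differences scatter, not how accurate the harmonic treatment is.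

This pair: a change of 1.0 kcal/mol in the difference, within the 1.0 kcal/mol that covers eight pairs in ten; and the isobutyl member keeps the lower reaction energy from electronic energy to free energy.

How often such an estimate holds was counted on some computed cases of the class; for further cases it may hold less often.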